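`C[C:4]1=[C:3](F)[CH2:1][C:9](=O)[O:7][CH2:8]1>>C[C:4]([C:3](F)=[CH2:1])=[CH2:8].O=[C:9]=[O:7]`

`C[C:4]1=[C:3](C(F)(F)F)[CH2:1][C:9](=O)[O:7][CH2:8]1>>C[C:4]([C:3](C(F)(F)F)=[CH2:1])=[CH2:8].O=[C:9]=[O:7]`

Taken from left to right as drawn, the one reaction is a retro-hetero-Diels-Alder loss of carbon dioxide from a 3,6-dihydro-2-pyranone to a diene and so is the other.

The fluoro member and the trifluoromethyl member share one skeleton and one set of bond changes. On the left-hand side of each stands a single molecule, a six-membered ring that holds one oxygen atom and a carbonyl group. On the right-hand side stand two molecules: an open-chain diene and carbon dioxide. In ring order the atoms are C1, C3, C4, C8, O7 and C9, with a carbon-carbon double bond between C3 and C4. C1-C9 breaks. C8-O7 breaks. C3-C4 drops to a single bond. C1-C3 rises to a double bond. C4-C8 rises to a double bond. C1 and C8 are the methylene ends of the diene. O7-C9 rises to a double bond, and C9 with its two oxygen atoms is the carbon dioxide. The one changed group is the substituent on C3: a fluorine atom in the fluoro member, a trifluoromethyl group, bonded through its carbon, in the trifluoromethyl member. On the left-hand side it stands on C3, a ring atom of the double bond. On the right-hand side it stands on C3 again, an inner carbon of the diene. C3 is itself an atom whose bonds change.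

A difference of 1.0 kcal/mol or less is too close to call; above that, the lower reaction energy is the more negative or less positive one; neither the kind of energy nor the medium changes: each number is an electronic reaction energy in the gas phase; either member's reaction energy is a difference between the separate, relaxed molecules of the two sides: right-hand side less left-hand side; structures are not part of the comparison: reactants and products are those optimised at B3LYP-D3(BJ)/def2-SVP for both levels.

At B3LYP-D3(BJ)/def2-SVP the reaction energy of the fluoro member is 1.7 kcal/mol and that of the trifluoromethyl member 3.1 kcal/mol; the fluoro member's reaction energy is the lower of the two, by 1.4 kcal/mol.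

At B3LYP-D3(BJ)/def2-TZVP the fluoro member shows a reaction energy of -4.3 kcal/mol, the trifluoromethyl member one of -3.6 kcal/mol: too close to call, the difference being 0.7 kcal/mol.

The difference, the trifluoromethyl member's reaction energy less the fluoro member's, is what a formal exchange would cost or give: the trifluoromethyl member's reaction forwards together with the fluoro member's backwards.

The step from B3LYP-D3(BJ)/def2-SVP to B3LYP-D3(BJ)/def2-TZVP changes the reaction energy of the fluoro member by -6.0 kcal/mol and that of the trifluoromethyl member by -6.7 kcal/mol; that takes the difference from +1.4 kcal/mol to +0.7 kcal/mol: a change of 0.7 kcal/mol.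

For 387 pairs from 306 reactions of the class, 0.3 kcal/mol is the median size of a difference's change, 6.6 kcal/mol that of a reaction energy's shift; in eight pairs out of ten the change is 0.8 kcal/mol or less; a lower member can be named at B3LYP-D3(BJ)/def2-SVP in 285 pairs: at B3LYP-D3(BJ)/def2-TZVP the same member is lower in 259, the other in none, and the call is too close in 26; that count includes this pair.

If a further pair from the class is to be judged, estimate the difference at B3LYP-D3(BJ)/def2-TZVP by the one at B3LYP-D3(BJ)/def2-SVP; eight times out of ten the two lie within 0.8 kcal/mol; of the 285 ranked pairs the ranking survives in 259; one reaction energy alone shifts by 6.6 kcal/mol in the median, at least double the 0.3 kcal/mol of a difference; the accuracy of either level is not what these counts test.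

Held against that rule, this pair's difference changes by 0.7 kcal/mol, within the rule's 0.8 kcal/mol; at B3LYP-D3(BJ)/def2-SVP the lower reaction energy belongs to the fluoro member; at B3LYP-D3(BJ)/def2-TZVP the call is too close.

How often such an estimate holds was counted on some computed cases of the class; for further cases it may hold less often.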